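The ring in which the bonds change is a six-atom boat at the saddle point of the reaction `Clc1cccc(/[CH:7]=[CH:3]/[O:2][CH2:4][CH:9]=[CH2:8])c1>>Clc1cccc([C@H:7]([CH2:8][CH:9]=[CH2:4])[CH:3]=[O:2])c1`. Its atoms, taken round the ring, are C7, C3, O2, C4, C9 and C8. In the reactant, O2 is an ether oxygen with two carbon neighbours, C3 and C4. C3 is doubly bonded to C7, and the two groups on that double bond, O2 on C3 and the aryl ring on C7, are drawn trans. The aryl ring carries a chlorine meta to C7. On the other side of the oxygen, C4 is a methylene carbon joined to C9, and C9 is doubly bonded to the terminal methylene carbon C8. The same six atoms thus make an open chain in the reactant, with C7 and C8 at its two ends and no bond between them.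

The product shows what has to happen to that chain. C7-C8 forms and joins the two ends. O2-C4 breaks, so the ether link is lost and O2 is left with C3 as its one neighbour. C3-O2 rises to a double bond, and C3 becomes an aldehyde carbon. C7-C3 drops to a single bond. C4-C9 rises to a double bond, and C9-C8 drops to a single bond. The three-carbon unit therefore changes its point of attachment: C4, once the ether carbon, is the terminal methylene carbon of the product, and C8, once the terminal carbon, is the methylene carbon bonded to C7. C7 now bears four different groups, namely the aryl ring, a hydrogen, C3 and C8, and the product is drawn as one configuration at this stereocentre. The aryl ring and its chlorine stand outside the six reacting atoms.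

Energies are electronic, at B3LYP-D3(BJ)/def2-SVP; the barrier is counted from the minimum at the reactant end of the path; each number in a solvent rests on single points at the gas-phase geometries and is set against the gas phase; 0.5 kcal/mol or less counts as about the same. The calculation gives this step a barrier of 29.5 kcal/mol in the gas phase. Acetonitrile lowers the barrier by 1.1 kcal/mol in the conductor-like model and lowers it by 0.6 kcal/mol in SMD. Toluene lowers the barrier by 0.6 kcal/mol in the conductor-like model and lowers it by 0.4 kcal/mol in SMD: the second counts as about the same as in the gas phase. In the conductor-like model the barrier comes out about the same in acetonitrile and in toluene: 0.5 kcal/mol apart. By charge is meant the IAO charge. The labelled atoms are the six ring atoms C7, C3, O2, C4, C9 and C8 of the drawn reaction: at them C7-C8 forms, O2-C4 breaks, C3-O2 and C4-C9 rise to double bonds, and C7-C3 and C9-C8 drop to single bonds. Signs aside, the labelled atoms bear 0.20 e more charge at the transition state than at the reactant end of the path. Of every 100 steps computed alike whose labelled atoms bear over 0.10 e more charge, signs aside, at the transition state, acetonitrile in the conductor-like model lowers the barrier in 64, leaves it about the same in 21 and raises it in 15: this step is one of the 64 with the lower barrier; in SMD acetonitrile lowers this step's barrier.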